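Here is my step: `C1([N:6](CCC[CH2:3][Br:2])CCC)CN(c2c(C)c3c(cc2F)c(c(cn3-c2nc(c(cc2F)F)N)C(O)=O)=O)C1>>c1(N2CC([N+:6]3(CCC)CCC[CH2:3]3)C2)c(F)cc2c(=O)c(C(O)=O)cn(c2c1C)-c1nc(c(cc1F)F)N.[Br-:2]`. The forecaster's first thought on these structures was that a neutral amine would have to make a pair of ions. The change drawn is a ring closure in which an amine displaces bromide from its own chain. I read the drawing and commit to it. N6 carries a propyl group, a four-carbon chain and an azetidine ring. The chain ends at C3, which holds Br2. N6-C3 forms and C3-Br2 breaks. In the product I count a new ring of one nitrogen and four carbons. That nitrogen bears a positive charge, and bromide stands apart as the anion.

What would the barrier be? The forecaster reasoned that the step should be costly because charge would be created from a neutral molecule. It reasoned that bromide should leave easily and that the primary carbon C3 should be open to attack. It expected the tether to remove most of the entropy penalty. It expected the closing ring to bend the approach at C3 somewhat. The forecaster assumed that the remote ring system would have little direct effect. The forecaster thought the free energy barrier should sit close to the electronic one, since few rotors would be lost. The forecaster concluded with one guessed figure for the barrier.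

How long would the two bonds be? The forecaster pictured a late transition state. It expected C3-Br2 to be stretched well past its normal length. It expected N6-C3 to stay somewhat longer than its final length.

That is the forecast. Now the calculation. The source of both geometries and energies is a neural network potential named OrbMol v2. Values are gas-phase free energy (low modes after Grimme, 298 K, 1 atm), counted from the minimum at the start of the path, unless said otherwise.

How high is the step? The calculation shows a 26.0 kcal/mol barrier. The blind forecast of 25.0 kcal/mol for the barrier was 1.0 kcal/mol too low. Between the two sides stands a -2.1 kcal/mol reaction energy between the two end minima, with the products still together as an ion pair. The path was traced from one initial conformer.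

Now the bonds at the saddle point. Bond orders are Wiberg values, by GFN2-xTB. The saddle point carries N6-C3 with a bond order of 0.35 at the saddle and C3-Br2 with a bond order of 0.53.

I take N6-C3. The product has N6-C3 measuring 1.52 Å at the end of the path. The saddle point has N6-C3 of length 2.00 Å at the transition state. The forecast of 2.03 Å for N6-C3 turned out 0.03 Å too long.

I take C3-Br2 as well. The reactant has C3-Br2 measuring 1.95 Å in the path's first minimum. The saddle point has C3-Br2 of length 2.53 Å in the transition structure. The forecast of 2.60 Å for C3-Br2 proved 0.07 Å too long. The potential approximates ωB97M-V with def2-TZVPD.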